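The question: how high is the barrier of the step `O=c1o[cH:6][c:9](C(F)(F)F)[cH:5][cH:3]1.c1coc([C:7]#[CH:2])n1>>O=C1O[C@@H:6]2[C:9](C(F)(F)F)=[CH:5][C@H:3]1[CH:2]=[C:7]2c1ncco1`, and from where and at what level is that height counted?

The pyrone `O=c1[cH:3][cH:5][c:9](C(F)(F)F)[cH:6]o1` is a ring of six atoms. In it C3 stands next to the carbonyl carbon, C6 is bonded to the ring oxygen, and C9, the neighbour of C6, carries the trifluoromethyl group. In the alkyne `[CH:2]#[C:7]c1ncco1`, C7 carries the oxazole ring and C2 carries a hydrogen. Two bonds form, C3-C2 and C6-C7. In the ring, C3-C5 and C9-C6 drop to a single bond, and C5-C9 rises to a double bond; in the alkyne, C2-C7 drops from a triple to a double bond.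

As drawn, from left to right, this step is a Diels-Alder reaction of a 2-pyrone with an alkyne.

From the structures one would expect an electron-poor ring, with the carbonyl and the trifluoromethyl group pulling density away. The forecaster reasoned that the oxazole ring would withdraw electrons from the alkyne as well. The forecaster judged the pairing to be mismatched in both directions. The forecaster argued that an alkyne should be a poorer partner than an alkene because its forming bonds would have to bend a linear unit. For the overall energy, trading two pi bonds for two sigma bonds should be strongly favourable. The forecaster expected the pyrone's delocalized stabilization to be lost and the short bridge to cost energy, so the step should still end clearly below the reactants.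

Energies are given in electronic energy at ωB97M-V/def2-TZVP//B3LYP-D3(BJ)/def2-SVP in the gas phase, unless something else is named, and a barrier is counted from the separated molecules.

The calculation gives an 18.9 kcal/mol barrier in electronic energy above the separated molecules at ωB97M-V/def2-TZVP//B3LYP-D3(BJ)/def2-SVP in the gas phase.

The blind forecast of 27.0 kcal/mol for the barrier in electronic energy above the separated molecules at ωB97M-V/def2-TZVP//B3LYP-D3(BJ)/def2-SVP in the gas phase lies 8.1 kcal/mol over the calculated value.

The separated molecules are one zero; the complex of the two partners at the reactant end of the path is another. Counted from that complex, the step shows a 26.4 kcal/mol barrier in electronic energy above the complex of the two partners at ωB97M-V/def2-TZVP//B3LYP-D3(BJ)/def2-SVP in the gas phase. The gap between the two zeros can also be read at the level of the geometries. Counted from the complex of the two partners the barrier in electronic energy at B3LYP-D3(BJ)/def2-SVP in the gas phase is 9.9 kcal/mol higher than counted from the separated molecules. Keep basis-set superposition in mind: with a double-zeta basis, partners that sit close use each other's basis functions, so the complex and the saddle point both come out a few kcal/mol too low relative to the separated molecules.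

The level of theory is the next thing to vary, with the structures kept as they are. On the geometries optimised at B3LYP-D3(BJ)/def2-SVP, the saddle point's and those of the minima on both sides, the barrier in electronic energy above the separated molecules in the gas phase comes to 13.9 kcal/mol at B3LYP-D3(BJ)/def2-SVP, 19.7 kcal/mol at M06-2X/def2-TZVP, 21.9 kcal/mol at ωB97X-D/def2-TZVP and 18.9 kcal/mol at ωB97M-V/def2-TZVP. Two of these can be set against the level of the geometries. Set against B3LYP-D3(BJ)/def2-SVP, M06-2X/def2-TZVP//B3LYP-D3(BJ)/def2-SVP raises the barrier, counted from the separated molecules, by 5.8 kcal/mol, both in electronic energy in the gas phase. Set against B3LYP-D3(BJ)/def2-SVP, ωB97X-D/def2-TZVP//B3LYP-D3(BJ)/def2-SVP raises the barrier, counted from the separated molecules, by 8.0 kcal/mol, both in electronic energy in the gas phase.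

Last comes the surrounding medium. Going from the gas phase to a conductor-like polarizable continuum model of acetonitrile at B3LYP-D3(BJ)/def2-SVP, in electronic energy, raises the barrier, counted from the separated molecules, by 2.4 kcal/mol, while going from the gas phase to the SMD (solvation model based on density) continuum model of acetonitrile at B3LYP-D3(BJ)/def2-SVP, in electronic energy, raises the barrier, counted from the separated molecules, by 1.7 kcal/mol. With the other solvent, going from the gas phase to a conductor-like polarizable continuum model of toluene at B3LYP-D3(BJ)/def2-SVP, in electronic energy, raises the barrier, counted from the separated molecules, by 1.3 kcal/mol, while going from the gas phase to the SMD (solvation model based on density) continuum model of toluene at B3LYP-D3(BJ)/def2-SVP, in electronic energy, moves the barrier, counted from the separated molecules, by 0.8 kcal/mol, which counts as about the same.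

Where the step leads remains. The separate molecules of the two sides lie apart by a -46.2 kcal/mol reaction energy in electronic energy between the separate, relaxed molecules of the two sides at ωB97M-V/def2-TZVP//B3LYP-D3(BJ)/def2-SVP in the gas phase.

The blind forecast of -18.0 kcal/mol for the reaction energy in electronic energy between the separate, relaxed molecules of the two sides at ωB97M-V/def2-TZVP//B3LYP-D3(BJ)/def2-SVP in the gas phase lies 28.2 kcal/mol over the calculated value.

The path itself spans a -38.6 kcal/mol reaction energy in electronic energy between the minima at the two ends of the path at ωB97M-V/def2-TZVP//B3LYP-D3(BJ)/def2-SVP in the gas phase.

The same path shows a -34.7 kcal/mol reaction energy in electronic energy between the minima at the two ends of the path at B3LYP-D3(BJ)/def2-SVP in the gas phase.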